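I start at the reactant end of the path, with `c1ccc(Cc2cc[c:4]([N+:3]#[C-:6])cc2)cc1`. I read it atom by atom. Two six-membered carbon rings are joined through one methylene carbon. One ring is plain. The other carries a substituent at C4, para to the methylene carbon. C4 is bound to N3. N3 has a formal plus charge and is joined by a triple bond to C6, a terminal carbon with a formal minus charge.

Now I read the other end, `c1ccc(Cc2cc[c:4]([C:6]#[N:3])cc2)cc1`. Here C4 is bound to C6. C6 is joined by a triple bond to N3, which is now the terminal atom. Neither atom has a formal charge. No atom enters or leaves, so the two drawings have the same formula.

The step drawn here, read from left to right, is a rearrangement of an isocyanide to a nitrile.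

I do the bookkeeping. Two bonds change. C4-C6 forms. C4-N3 breaks. Both drawings have the triple bond between N3 and C6, and the plain ring and the methylene carbon are the same on both sides. The two-atom group ends up bound to the ring through its other end.

That leaves open questions, and I write them down. Do the two bonds change together or one after the other? Where along the path does the transition state lie? How high is the barrier? Where does the reaction energy land? I keep all of them open and walk the path.

I fix my terms now: energies are given in electronic energy at B3LYP-D3(BJ)/def2-SVP in the gas phase, unless something else is named, and a barrier is counted from the minimum at the reactant end of the path. For the bonds, by bond order is meant the Wiberg bond order in the IAO basis.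

I put my eye on C4 and its two neighbours. 1% into the stretch of the path in which the bonds change, the electronic energy at B3LYP-D3(BJ)/def2-SVP in the gas phase stands at 19.0 kcal/mol above the minimum at the reactant end of the path; C4-C6 is 2.30 Å long (bond order 0.05), C4-N3 is 1.42 Å long (0.97).

Next I follow each bond to its midpoint, and I take the question of order. C4-C6 is half changed at 53% of the stretch of the path in which the bonds change, and C4-N3 is half changed at 57% of that stretch. Does the path split into stages? Along the path the bonds change in one stage.

Now I look for the top of the path. Where is it? The transition state lies at 64% of the stretch of the path in which the bonds change. What do the two bonds at C4 look like at that saddle point? 64% into the stretch of the path in which the bonds change, the electronic energy at B3LYP-D3(BJ)/def2-SVP in the gas phase stands at 42.0 kcal/mol above the minimum at the reactant end of the path; C4-C6 is 1.63 Å long (bond order 0.70), C4-N3 is 1.79 Å long (0.44). How do I grade that position? Judged by how far the bond changes have come, the transition state is late.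

The height comes next. The calculation gives a barrier in electronic energy above the minimum at the reactant end of the path at B3LYP-D3(BJ)/def2-SVP in the gas phase that comes to 42.0 kcal/mol. Beside it stands a barrier in electronic energy above the minimum at the reactant end of the path at ωB97M-V/def2-TZVP//B3LYP-D3(BJ)/def2-SVP in the gas phase that comes to 37.1 kcal/mol.

I walk on past the top and return to the same pair of bonds. 98% into the stretch of the path in which the bonds change, the electronic energy at B3LYP-D3(BJ)/def2-SVP in the gas phase stands at 21.7 kcal/mol above the minimum at the reactant end of the path; C4-C6 is 1.49 Å long (bond order 1.00), C4-N3 is 2.21 Å long (0.05).

The point at 98% of that stretch is not the path's end: its energy stands 41.2 kcal/mol above the minimum at the product end of the path. The step has a -19.5 kcal/mol reaction energy in electronic energy between the minima at the two ends of the path at B3LYP-D3(BJ)/def2-SVP in the gas phase.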